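Question: for the step `C[N:1](C)[CH:2](C)[CH2:3][O:4]N>>C[N:1](C)[CH2:3][CH:2](C)[O:4]N`, how high is the barrier, how long are the two bonds to nitrogen at the saddle point, and where on the path does the transition state lie?

The forecaster could see the two drawn structures, `C[CH:2]([CH2:3][O:4]N)[N:1](C)C` and `C[CH:2]([CH2:3][N:1](C)C)[O:4]N`, the list of bonds that change, and the method to be used. It could see no energy, no optimised geometry and no bond order. The drawing says this much. N1 carries two methyl groups and is bonded to C2, the carbon that also bears a methyl group. O4 carries an amino group and is bonded to C3, the methylene carbon next to C2. In the product the two heteroatoms have changed places. C3-N1 forms and C2-O4 forms, while C3-O4 breaks and C2-N1 breaks. The four reacting atoms make up a four-membered ring at the transition state.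

The forecaster pictured the two groups migrating in opposite directions over the backbone at one time. It reasoned that an exchange of neighbouring substituents of this type is forbidden in the simplest orbital description, so the barrier should be large. It thought that the lone pairs on nitrogen and oxygen would ease the passage through bridging. It argued that two polar sigma bonds would still have to be partly broken in a four-centre arrangement. For the geometry, the forecaster assumed that nitrogen would bridge the two carbons with both of its bonds stretched well beyond a normal single bond. It expected the bond to the primary carbon to form with less opposition, so that bond should be the shorter of the two. The forecaster judged that the exchange would carry only a small bias toward the product, so the transition state should be central.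

Now the calculation, beginning with the geometry around nitrogen. The forming bond comes out as C3-N1 at 1.61 Å at the transition state, to be set beside C3-N1 at 1.46 Å at the product end of the path. The blind forecast of 2.00 Å for C3-N1 at the transition state was 0.39 Å too long. The breaking bond starts as C2-N1 at 1.46 Å at the reactant end of the path and the saddle point has C2-N1 at 1.64 Å at the transition state. For this second distance, the forecast of 2.10 Å for C2-N1 was 0.46 Å too long. On the oxygen side, C2-O4 at the transition state, 2.36 Å, and C3-O4, 2.34 Å, are about the same.

The next question is how far each bond has come. For what follows, the charges are IAO charges and the bond orders are of Wiberg's kind, in the IAO basis, at B3LYP-D3(BJ)/def2-SVP. On the nitrogen side, C3-N1 stands at 73% of its change in bond order at the transition state, and C2-N1 stands at 29% of its change in bond order. On the oxygen side, C3-O4 stands at 89% of its change in bond order, and C2-O4 stands at 8% of its change in bond order. The charge on oxygen goes with this: the optimised structures have O4 with a charge of -0.33 e at the reactant end of the path and O4 with a charge of -0.71 e at the transition state. Over the whole set, the four forming and breaking bonds have made 50% of their change in bond order on average. As to the place of the saddle point on the path, the blind forecast that the transition state would be central holds: the transition state is central.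

What remains is the energy. By convention, the level is ωB97M-V/def2-TZVP//B3LYP-D3(BJ)/def2-SVP in the gas phase and the energies are given in electronic energy, unless something else is named; a barrier is counted from the minimum at the reactant end of the path. The two ends of the path are separated by a -3.2 kcal/mol reaction energy in electronic energy between the minima at the two ends of the path at ωB97M-V/def2-TZVP//B3LYP-D3(BJ)/def2-SVP in the gas phase. Across the three methods, the barrier in electronic energy above the minimum at the reactant end of the path in the gas phase, always with the saddle point and the minima on both sides as optimised at B3LYP-D3(BJ)/def2-SVP, comes to 78.5 kcal/mol at B3LYP-D3(BJ)/def2-SVP, 75.1 kcal/mol at M06-2X/def2-TZVP and 75.0 kcal/mol at ωB97M-V/def2-TZVP. Against the last of these values, the blind forecast of 48.0 kcal/mol for the barrier in electronic energy above the minimum at the reactant end of the path at ωB97M-V/def2-TZVP//B3LYP-D3(BJ)/def2-SVP in the gas phase was 27.0 kcal/mol too low.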